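`CC[C:2]#[N+:1][O-:9].C[C:7]#[C:8]Br>>CC[c:2]1[n:1][o:9][c:7](C)[c:8]1Br`

`Clc1cccc([C:2]#[N+:1][O-:9])c1.C[C:7]#[C:8]Br>>C[c:7]1[o:9][n:1][c:2](-c2cccc(Cl)c2)[c:8]1Br`

Each of the two reactions drawn here, read from left to right, is a 1,3-dipolar cycloaddition of a nitrile oxide to an alkyne.

The single change between the two structures is the group on C2: an ethyl group in the ethyl member, a 3-chlorophenyl group in the 3-chlorophenyl member. Everything else in the two drawings is identical. Each member starts from a nitrile oxide, in which C2 is triply bonded to N1, N1 carries a formal positive charge and O9, bonded to N1, a formal negative charge. The partner in both members is the same alkyne, bromopropyne: C7 bears a methyl group, C8 bears the bromine, and a triple bond joins the two carbons. Two bonds form in each member, C2-C8 and O9-C7. Nothing in either drawing comes apart: C2-N1 and C8-C7, drawn triple in the reactants, stand as ring bonds in the product. The varied group thus sits directly on C2, an atom that acquires a new bond. Within the 3-chlorophenyl group, the chlorine stands meta to the ring carbon joined to C2. Each product is an isoxazole without formal charges, a ring of five atoms running O9, N1, C2, C8, C7, with the varied group on C2, the bromine on C8 and the methyl group on C7.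

Both kinds of energy rest on the geometries computed at B3LYP-D3(BJ)/def2-SVP, and the harmonic frequencies are computed there too; two barriers that lie 1.0 kcal/mol or less apart count as too close to call; the two barriers have the same kind of zero: the separated molecules; the level and the medium stay the same throughout: B3LYP-D3(BJ)/def2-SVP, in the gas phase; a free energy here means 298.15 K and an ideal gas at 1 atm for every molecule; two freely moving molecules have become one body at the saddle point, which trades translation and rotation for vibration, and the free energy counts this trade where the electronic energy does not.

In electronic energy one finds a barrier of 10.5 kcal/mol for the ethyl member and of 11.6 kcal/mol for the 3-chlorophenyl member; the gap is 1.1 kcal/mol, and the lower barrier is the ethyl member's.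

In free energy the calculation gives 22.7 kcal/mol for the ethyl member and 23.5 kcal/mol for the 3-chlorophenyl member: the two lie 0.8 kcal/mol apart, too close to call.

Going from electronic energy to free energy, the barrier of the ethyl member moves by +12.2 kcal/mol, that of the 3-chlorophenyl member by +11.9 kcal/mol; the gap, the 3-chlorophenyl member's barrier less the ethyl member's, goes from +1.1 kcal/mol to +0.8 kcal/mol: a move of 0.3 kcal/mol.

With 244 pairs of 171 reactions of this class counted, a barrier's move has a median size of 12.2 kcal/mol, a gap's move one of 0.6 kcal/mol, and eight of ten gaps move by no more than 1.3 kcal/mol; of the 130 pairs with a called gap in electronic energy the order is the same in free energy for 106, the other way round for 1 and too close to call for 23; this pair is one of those counted.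

With a further pair of the class in view, carry the gap over from electronic energy to free energy unchanged and allow 1.3 kcal/mol, which covers eight cases of ten; against a gap's 0.6 kcal/mol, a barrier's own median move is 12.2 kcal/mol: twice as much or more; these numbers leave aside how near the harmonic treatment comes to the truth.

This pair's gap moves by 0.3 kcal/mol, within the allowance of 1.3 kcal/mol; and the order that is called in electronic energy cannot be called in free energy.

How often such an estimate holds was counted on some computed cases of the class; for further cases it may hold less often.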